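The forecaster in this case could see the structures, the bonds that change, the level, the medium and what was being asked, and it could see none of the numbers of the calculation. Its whole view of the step was this drawing: `O=C[CH2:6][C@H:9](C(F)(F)F)[O:4][CH:1]=[O:2]>>O=C/[CH:6]=[CH:9]/C(F)(F)F.[O:4]=[CH:1][OH:2]`. The step drawn here, read from left to right, is an ester pyrolysis (syn elimination of an acid from a carboxylic or carbonic ester).

The drawing settles which atoms take part. The reactant carries a formate group, in which C1 stands between the carbonyl oxygen O2 and the oxygen O4. O4 is joined to C9, and C9 also bears the trifluoromethyl group. Its neighbour C6 bears the aldehyde group and the hydrogen H6. On the right of the arrow stand an unsaturated aldehyde and formic acid. In the drawn change H6-O2 forms, and H6-C6 and C9-O4 break. C6-C9 rises to a double bond, O4-C1 rises to a double bond, and C1-O2 drops to a single bond.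

From these structures alone the forecaster reasoned that the aldehyde group would make H6 distinctly acidic. It expected negative charge developing on C6 to spread into the carbonyl of that group, and that would encourage the hydrogen transfer to run ahead. It reasoned that the trifluoromethyl group would strongly disfavour positive charge at C9. C9-O4 should then stay relatively short and be only partly broken at the transition state. The forecaster pictured a pathway led by proton transfer, with H6 moved toward O2 and C9-O4 lengthened but still bonded. For the barrier the forecaster reasoned that the aldehyde group would lower it somewhat and that the trifluoromethyl group would raise it. It expected the two effects to nearly cancel. The transition state should sit at a broadly central position along the path.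

The calculation takes up the same drawing. The path runs in one stage. The optimised transition state has the reacting atoms in a ring of six atoms, and it is s-cis: the oxygen of the carbonyl group on C6 lies on the same side of its bond to C6 as the forming double bond C6-C9.

The hydrogen in transit is the place to begin. The path opens with an H6-C6 distance of 1.10 Å at the reactant end of the path. The transition state shows an H6-C6 distance of 1.53 Å at the transition state. The forecast of 1.40 Å for H6-C6 turned out 0.13 Å too short. On the accepting side, the transition state holds the hydrogen with an H6-O2 distance of 1.12 Å, and the path closes with an H6-O2 distance of 0.98 Å at the product end of the path. The bond to the formate oxygen O4 is the other one to follow. The path begins with a C9-O4 distance of 1.43 Å at the reactant end of the path, and the transition state shows a C9-O4 distance of 1.75 Å at the transition state. The forecast of 1.98 Å for C9-O4 turned out 0.23 Å too long.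

How far has each bond come? By bond order is meant the Wiberg bond order in the IAO basis, by charge the IAO charge, at B3LYP-D3(BJ)/def2-SVP. For the two bonds that break, the bond order of H6-C6 at the transition state, 0.28, is smaller than that of C9-O4, 0.54. The forming bond appears as H6-O2 with a bond order of 0.53 at the transition state. Elsewhere in the ring the transition state has C6-C9 with a bond order of 1.24, O4-C1 with a bond order of 1.47 and C1-O2 with a bond order of 1.43. The hydrogen in transit carries H6 with a charge of 0.18 e at the reactant end of the path, and then H6 with a charge of 0.32 e at the transition state. Its acceptor carries O2 with a charge of -0.43 e at the reactant end of the path, and then O2 with a charge of -0.39 e at the transition state. Measured against the whole change from one end of the path to the other, H6-C6 stands at 69% of its change in bond order. H6-O2 stands at 66% of its change in bond order, and C9-O4 stands at 42% of its change in bond order. At the transition state, H6-C6 and H6-O2 are about equally far along. At the transition state, H6-O2 is further along than C9-O4, and at the transition state, C9-O4 is less advanced than H6-C6. On average the three forming and breaking bonds stand at 59% of their change in bond order at the transition state, and the same structure has a synchronicity of 0.85 at the transition state. The blind forecast that the transition state would be central holds: this is a central transition state.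

The energies remain. The level is ωB97M-V/def2-TZVP//B3LYP-D3(BJ)/def2-SVP in the gas phase, the energies are given in free energy (low modes after Grimme, 1 atm) and a barrier is counted from the minimum at the reactant end of the path, unless something else is named. The overall step comes with a reaction energy of 5.6 kcal/mol in free energy (low modes after Grimme, 1 atm) between the minima at the two ends of the path at ωB97M-V/def2-TZVP//B3LYP-D3(BJ)/def2-SVP in the gas phase.

The barrier itself was evaluated in several ways on the same stationary points. One treatment gives a 34.0 kcal/mol barrier in free energy (low modes after Grimme, 1 atm) above the minimum at the reactant end of the path at B3LYP-D3(BJ)/def2-SVP in the gas phase. A second comes to a 42.2 kcal/mol barrier in free energy (low modes after Grimme, 1 atm) above the minimum at the reactant end of the path at M06-2X/6-31G(d)//B3LYP-D3(BJ)/def2-SVP in the gas phase. A third gives a 37.6 kcal/mol barrier in free energy (low modes after Grimme, 1 atm) above the minimum at the reactant end of the path at ωB97X-D/def2-SVP//B3LYP-D3(BJ)/def2-SVP in the gas phase. A fourth gives a 37.2 kcal/mol barrier in free energy (low modes after Grimme, 1 atm) above the minimum at the reactant end of the path at ωB97X-D/6-311+G(d,p)//B3LYP-D3(BJ)/def2-SVP in the gas phase.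

What a surrounding medium does to the barrier is a separate question. The barrier, counted from the reactant at its lowest located minimum, moves by 0.2 kcal/mol on the way from the gas phase into a conductor-like polarizable continuum model of acetonitrile, at B3LYP-D3(BJ)/def2-SVP, in electronic energy: the two values count as about the same; the barrier, counted from the reactant at its lowest located minimum, rises by 1.2 kcal/mol on the way from the gas phase into the SMD (solvation model based on density) continuum model of acetonitrile, at B3LYP-D3(BJ)/def2-SVP, in electronic energy. The barrier, counted from the reactant at its lowest located minimum, moves by 0.0 kcal/mol on the way from the gas phase into a conductor-like polarizable continuum model of toluene, at B3LYP-D3(BJ)/def2-SVP, in electronic energy: the two values count as about the same; the barrier, counted from the reactant at its lowest located minimum, moves by 0.7 kcal/mol on the way from the gas phase into the SMD (solvation model based on density) continuum model of toluene, at B3LYP-D3(BJ)/def2-SVP, in electronic energy: the two values count as about the same.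

Returning to the convention of this discussion, the step has a 37.5 kcal/mol barrier in free energy (low modes after Grimme, 1 atm) above the minimum at the reactant end of the path at ωB97M-V/def2-TZVP//B3LYP-D3(BJ)/def2-SVP in the gas phase. The blind forecast of 40.0 kcal/mol for the barrier in free energy (low modes after Grimme, 1 atm) above the minimum at the reactant end of the path at ωB97M-V/def2-TZVP//B3LYP-D3(BJ)/def2-SVP in the gas phase turned out 2.5 kcal/mol too high.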